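We start with what the forecaster had in front of it: the drawn structures, the bonds that change, the level, the medium and the question. It had no number from the calculation, no saddle point and no path. Let us draw the step: `C=C[N:9]=[N+:2]=[N-:7].O=C1OC[CH:1]=[CH:3]1>>C=C[N:9]1[N:2]=[N:7][C@@H:3]2C(=O)OC[C@H:1]12`. The step drawn here, read from left to right, is a 1,3-dipolar cycloaddition of an azide to an alkene. Partner A is `C=C[N:9]=[N+:2]=[N-:7]`, which bears N2, N7 and N9, and partner B is `O=C1[CH:3]=[CH:1]CO1`, which bears C1 and C3.

Let us read the labels off. N7 is the terminal nitrogen of the azide, N2 is the central one and N9 carries the vinyl group. In the ring of partner B, C3 is bonded to the carbonyl carbon and C1 to the ring methylene carbon. N9-C1 and N7-C3 form, so the product carries a new five-membered ring of three nitrogens and two carbons, fused to the ring of partner B at C1 and C3.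

What would somebody make of this from the drawing alone? The forecaster reasoned that the carbonyl group would make C1 the electrophilic carbon. It reasoned that C3 should be the site that best carries negative charge. The forecaster mistook the terminal N7 for the nucleophilic end, which in an azide is the substituted nitrogen, here N9. It assumed that conjugation with the vinyl group would tie up the lone pair of N9. The forecaster expected N7-C3 to be clearly the shorter of the two distances at the transition state, with N9-C1 still quite long. It argued that both distances should remain well above a formed bond. The forecaster judged that the ring of partner B would keep the alkene planar and that this carbon pair should distort late. The forecaster concluded that the transition state should sit roughly midway along the path, and it called that central. For the energy, the forecaster expected the bending of the azide and the pyramidalizing of both carbons to make up the cost above the complex of the two partners.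

Now we turn to the calculation, and we begin with geometry. The structure we want carries a single imaginary frequency of 392i cm-1. Two distances give us a ruler: an N9-C1 distance of 1.46 Å at the product end of the path and an N7-C3 distance of 1.49 Å. Against that ruler we set an N9-C1 distance of 2.07 Å at the transition state. The forecast of 2.32 Å for N9-C1 turned out 0.25 Å too long. The partner distance on the board is an N7-C3 distance of 2.15 Å. The forecast of 2.12 Å for N7-C3 turned out 0.03 Å too short, which counts as a hit. N7-C3 at the transition state, 2.15 Å, is longer than N9-C1, 2.07 Å. The forecast that N7-C3 would be clearly the shorter distance does not hold.

What do the electrons say? Bond orders are Wiberg bond orders in the IAO basis and charges are IAO charges, at B3LYP-D3(BJ)/def2-SVP. The bond order of N9-C1 at the transition state, 0.37, and that of N7-C3, 0.35, are about the same. Counted as progress, N9-C1 has covered 39% of the way to its product bond order at the transition state, and N7-C3 has covered 36% of the way to its product bond order. On average the two forming bonds stand at 37% of their change in bond order. The blind forecast that the transition state would be central does not hold: the saddle point is early.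

How evenly do the two new bonds share the work? N9-C1 and N7-C3 are about equally far along at the transition state, and we note a synchronicity of 0.96 at the transition state. Of the stretching of the two forming bonds in the imaginary mode, N9-C1 makes up 45%, and of the stretching of the two forming bonds in the imaginary mode, N7-C3 makes up 55%. In the old framework of the two partners we find N9-N2 with a bond order of 1.36 at the transition state, C1-C3 with a bond order of 1.45 and N2-N7 with a bond order of 2.13. Along the path the bonds change in one stage. On the two partners we find a net charge of 0.00 e on partner A at the transition state and a net charge of 0.00 e on partner B at the transition state.

Now to the energy. Here the level is ωB97M-V/def2-TZVP//B3LYP-D3(BJ)/def2-SVP in the gas phase, energies are told in electronic energy and a barrier is measured from the complex of the two partners, save where something else is named. We begin with what each partner pays to take up its shape: the electronic distortion energy of partner A at B3LYP-D3(BJ)/def2-SVP in the gas phase, 21.7 kcal/mol, is larger than that of partner B, 8.4 kcal/mol. Against that price stands an electronic interaction energy of -15.9 kcal/mol between the two distorted partners at the transition state at B3LYP-D3(BJ)/def2-SVP in the gas phase. Next on the board goes a barrier of 14.2 kcal/mol at B3LYP-D3(BJ)/def2-SVP in the gas phase, in electronic energy, above the separated molecules. We try one polar continuum here: going from the gas phase to the SMD (solvation model based on density) continuum model of acetonitrile at B3LYP-D3(BJ)/def2-SVP, in electronic energy, moves the barrier, counted from the separated molecules, by 0.9 kcal/mol: the two values count as about the same. We try one nonpolar continuum too: going from the gas phase to the SMD (solvation model based on density) continuum model of toluene at B3LYP-D3(BJ)/def2-SVP, in electronic energy, moves the barrier, counted from the separated molecules, by 0.6 kcal/mol: the two values count as about the same. Beside these entries we write a barrier of 20.5 kcal/mol at B3LYP-D3(BJ)/def2-SVP in the gas phase, in electronic energy, above the complex of the two partners. The depth of the complex is no sharp number here: in a double-zeta basis close partners borrow each other's basis functions, and that lowers both the complex and the transition state by a few kcal/mol against the separated molecules. Further down the board stands a barrier of 20.4 kcal/mol at B3LYP/6-31G(d)//B3LYP-D3(BJ)/def2-SVP in the gas phase, in electronic energy, above the complex of the two partners. Then comes a barrier of 21.4 kcal/mol at PBE0-D3(BJ)/def2-TZVP//B3LYP-D3(BJ)/def2-SVP in the gas phase, in electronic energy, above the complex of the two partners. Under it we write a barrier of 23.9 kcal/mol at ωB97X-D/def2-SVP//B3LYP-D3(BJ)/def2-SVP in the gas phase, in electronic energy, above the complex of the two partners. Our final entry is a barrier of 24.6 kcal/mol at ωB97M-V/def2-TZVP//B3LYP-D3(BJ)/def2-SVP in the gas phase, in electronic energy, above the complex of the two partners. The blind forecast of 22.0 kcal/mol for the barrier in electronic energy above the complex of the two partners at ωB97M-V/def2-TZVP//B3LYP-D3(BJ)/def2-SVP in the gas phase turned out 2.6 kcal/mol too low.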